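Note to self, on the shift of an aryl isocyanide to its nitrile. What the forecaster could see: the two structures, `[C-]#[N+]c1cccc(Cl)c1` going to `N#Cc1cccc(Cl)c1`, the bonds that change, the level, the medium and the question asked. What it could not see: any number from the calculation, whether energy, distance or bond order. Everything it said came from the drawing alone.

So, the drawing. In `Clc1ccc[c:9]([N+:4]#[C-:1])c1>>Clc1ccc[c:9]([C:1]#[N:4])c1`, the ring carbon C9 carries N4, and N4 carries the terminal carbon C1 through a triple bond. N4 bears a formal plus charge and C1 a formal minus charge. In the product the connection is reversed: C9 carries C1, C1 carries N4 through a triple bond, and both formal charges are gone. In this one step C9-C1 forms and C9-N4 breaks. A chlorine stands on the six-membered ring, meta to the isocyanide group. No hydrogen moves, and the rest of the ring stays as drawn.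

The forecaster pictured a unimolecular shift with C9 bridging N4 and C1 at the saddle point. It reasoned that the triangular geometry would force both partial bonds to be long and comparable. The saddle point should then sit central on the path. The forecaster expected the ring pi system to delocalize into the bridge and to lower the barrier modestly against a simple alkyl migration. The forecaster expected partly cationic character at C9 in the bridge. It reasoned that the meta chlorine would destabilize that character by induction. It argued that so remote an effect would raise the barrier by only a small amount. The forecaster judged that free-energy corrections would be minor for a tight unimolecular rearrangement. The forecaster concluded with one figure for the barrier and one length for each of the two changing bonds.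

Now the calculation. The path runs in one stage. The saddle point carries a single imaginary frequency of 397i cm-1.

How high is the pass? Barriers are counted from the minimum at the reactant end of the path; unless something else is named they are given in free energy (low modes after Grimme, 1 M), in the gas phase, at M06-2X/def2-TZVP//B3LYP-D3(BJ)/def2-SVP. The full conversion of isocyanide to nitrile comes with a reaction energy of -18.7 kcal/mol in free energy (low modes after Grimme, 1 M) between the minima at the two ends of the path at M06-2X/def2-TZVP//B3LYP-D3(BJ)/def2-SVP in the gas phase. For the climb itself, the barrier in free energy (low modes after Grimme, 1 M) above the minimum at the reactant end of the path in the gas phase, always with the saddle point and the minima on both sides as optimised at B3LYP-D3(BJ)/def2-SVP, comes to 40.8 kcal/mol at B3LYP-D3(BJ)/def2-SVP, 37.7 kcal/mol at B3LYP-D3(BJ)/6-31G(d), 36.5 kcal/mol at PBE0-D3(BJ)/def2-TZVP, 40.8 kcal/mol at ωB97X-D/def2-SVP and 36.7 kcal/mol at M06-2X/def2-TZVP. The blind forecast of 37.0 kcal/mol for the barrier in free energy (low modes after Grimme, 1 M) above the minimum at the reactant end of the path at M06-2X/def2-TZVP//B3LYP-D3(BJ)/def2-SVP in the gas phase lies 0.3 kcal/mol over the calculated value and counts as a hit.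

Does a solvent continuum move the climb? Going from the gas phase to the SMD (solvation model based on density) continuum model of acetonitrile at B3LYP-D3(BJ)/def2-SVP, in electronic energy, moves the barrier, counted from the reactant at its lowest located minimum, by 0.4 kcal/mol, which counts as about the same. Going from the gas phase to the SMD (solvation model based on density) continuum model of toluene at B3LYP-D3(BJ)/def2-SVP, in electronic energy, moves the barrier, counted from the reactant at its lowest located minimum, by 0.3 kcal/mol, which counts as about the same.

Back to the structure, one bond at a time. The isocyanide has a C9-N4 distance of 1.38 Å at the reactant end of the path. The optimised structure then shows a C9-N4 distance of 1.78 Å at the transition state. The forecast of 1.80 Å for C9-N4 is 0.02 Å longer than the calculated value and counts as a hit.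

Now the forming bond. The nitrile has a C9-C1 distance of 1.44 Å at the product end of the path, and the optimised saddle point has a C9-C1 distance of 1.64 Å at the transition state. For this distance, the forecast of 1.85 Å for C9-C1 is 0.21 Å longer than the calculated value.

Next, the electrons. A note on terms: the bond orders are of Wiberg's kind, in the IAO basis and the charges are IAO charges, at B3LYP-D3(BJ)/def2-SVP. Where does the charge sit? The calculation places N4 with a charge of -0.10 e at the reactant end of the path and C1 with a charge of -0.06 e. Over at the saddle point, the same two atoms have N4 with a charge of -0.17 e at the transition state and C1 with a charge of -0.06 e.

In bonding terms, the calculation finds C9-C1 with a bond order of 0.68 and C9-N4 with a bond order of 0.45. And what moves as the molecule crosses the pass? C9-C1 makes up 21% of the stretching of the two forming and breaking bonds in the imaginary mode, and C9-N4 makes up 79% of the stretching of the two forming and breaking bonds in the imaginary mode.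

How far has each bond come? C9-C1 has covered 62% of the way to its product bond order at the transition state, and C9-N4 has covered 58% of the way to its product bond order. The two forming and breaking bonds have made 60% of their change in bond order on average, with a synchronicity of 0.97 at the transition state. As to where the saddle point sits on the path, the blind forecast that the transition state would be central does not hold: the saddle point is late.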